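The forecaster would look first at the acetyl groups on the two molecules. The drawing is `C/[N+:6]([CH2-:8])=[CH:2]/[C:4](C)=O.CC(=O)[C:1](C)=[CH2:9]>>CC(=O)[C@@:1]1(C)[C@@H:2]([C:4](C)=O)[N:6](C)[CH2:8][CH2:9]1`. As drawn, from left to right, this step is a 1,3-dipolar cycloaddition of an azomethine ylide to an alkene. Partner A is `[CH2-:8]/[N+:6](C)=[CH:2]\[C:4](C)=O`, which bears C2, C4, N6 and C8, and partner B is `[CH2:9]=[C:1](C)C(C)=O`, which bears C1 and C9.

Partner A is a chain that runs from C8 through N6 to C2, with a methyl group on N6 and an acetyl group on C2, whose carbonyl carbon is C4. Partner B has the double bond C1-C9, with C9 a bare methylene end and C1 carrying a methyl group and an acetyl group. Two bonds form, C2-C1 and C8-C9. Drawn double in partner B, C1-C9 drops to a single bond in the product, as does C2-N6, drawn double in partner A. The product is a five-membered ring with one nitrogen in it.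

The forecaster reasoned that the acetyl group on C2 would calm the ylide and make its addition harder. The acetyl group on C1 was expected to activate the alkene and ease the climb. The methyl group on C1 should add a penalty at the forming C2-C1 bond. The forecaster judged the barrier by weighing these three effects against one another.

The forecaster expected C2-C1 to stay long and weakly formed at the transition state because of substituents on both carbons and a new quaternary centre at C1. C8-C9 should be considerably shorter since it would join two bare methylene ends. The forecaster also reasoned that C8 would be the nucleophilic end of the ylide and C9 the electrophilic end of the enone. The forecaster argued that two new single bonds in place of pi bonds would make the step strongly exothermic. It concluded that the transition state should be early with both distances still well above their final bond lengths.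

Now the calculation. Unless the sentence names something else, read every energy as electronic energy with zero-point energy at ωB97M-V/def2-TZVP on geometries from B3LYP-D3(BJ)/def2-SVP in the gas phase and every barrier as measured from the separated molecules. The whole step, from start to finish, carries a -49.1 kcal/mol reaction energy between the separate, relaxed molecules of the two sides, in electronic energy with zero-point energy at ωB97M-V/def2-TZVP//B3LYP-D3(BJ)/def2-SVP in the gas phase. On the orbitals of the separate molecules, the gap from the HOMO of partner B to the LUMO of partner A at B3LYP-D3(BJ)/def2-SVP, 5.6 eV, is larger than the gap from the HOMO of partner A to the LUMO of partner B at B3LYP-D3(BJ)/def2-SVP, 3.6 eV. Bending the two molecules into shape for bonding has its price, and the electronic distortion energy of partner A at B3LYP-D3(BJ)/def2-SVP in the gas phase, 9.3 kcal/mol, is larger than that of partner B, 7.1 kcal/mol. The contact between them then comes as an electronic interaction energy of -21.6 kcal/mol between the two distorted partners at the transition state at B3LYP-D3(BJ)/def2-SVP in the gas phase. What a chemist wants to know is the height of the climb, and the calculation gives a barrier of 4.2 kcal/mol above the separated molecules, in electronic energy with zero-point energy at ωB97M-V/def2-TZVP//B3LYP-D3(BJ)/def2-SVP in the gas phase. The blind forecast of 14.0 kcal/mol for the barrier in electronic energy with zero-point energy above the separated molecules at ωB97M-V/def2-TZVP//B3LYP-D3(BJ)/def2-SVP in the gas phase turned out 9.8 kcal/mol too high.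

Next come the distances, starting at the substituted end of the new ring. There the optimised structure has a C2-C1 distance of 2.77 Å at the transition state. The forecast of 2.55 Å for C2-C1 turned out 0.22 Å too short. In the product the same pair of atoms has a C2-C1 distance of 1.55 Å at the product end of the path. Between the two methylene ends the optimised structure has a C8-C9 distance of 2.16 Å at the transition state. Regarding this second distance, the forecast of 2.15 Å for C8-C9 turned out 0.01 Å too short, which counts as a hit. The finished ring has a C8-C9 distance of 1.53 Å at the product end of the path.

Distances tell only part of the story, so the electrons come next. Bond orders are Wiberg bond orders in the IAO basis and charges are IAO charges, at B3LYP-D3(BJ)/def2-SVP. The two new bonds carry a bond order of 0.14 for C2-C1 at the transition state and a bond order of 0.40 for C8-C9. The old alkene bond stands at a bond order of 1.50 for C1-C9. On the ylide side the calculation has a bond order of 1.32 for C8-N6. Charge passes between the molecules on the way: partner A has given up 0.14 e of charge at the transition state, and partner B has taken up 0.14 e of charge at the transition state. Bond by bond, C2-C1 stands at 14% of its change in bond order at the transition state, and C8-C9 stands at 38% of its change in bond order. The two forming bonds have made 26% of their change in bond order on average. At the transition state, C2-C1 is less advanced than C8-C9. Along the path the bonds change in one stage. As to the look of the transition state, the blind forecast that the transition state would be early holds: the transition state is early.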